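The forecaster looked at `C[C:1]([N+](=O)[O-])=[CH2:10].Clc1ccc([C:3](=[O:5])[O:6][OH:2])cc1>>C[C@:1]1([N+](=O)[O-])[CH2:10][O:2]1.Clc1ccc([C:3]([OH:5])=[O:6])cc1` and thought of the nitro group on the alkene as the main trouble. The step drawn here, read from left to right, is an epoxidation of an alkene by a peracid (the Prilezhaev reaction). Partner A is `[CH2:10]=[C:1](C)[N+](=O)[O-]`, which bears C1 and C10, and partner B is `[O:5]=[C:3]([O:6][OH:2])c1ccc(Cl)cc1`, which bears O2, C3, O5, O6 and H2.

Reading the drawing first: C1 bears the methyl group and the nitro group, and C10 is the methylene end. In partner B, C3 carries the doubly bonded O5 and the single-bonded O6, and O6 is joined to O2, which holds H2. C10-O2 and C1-O2 form, H2-O5 forms, and O2-H2 and O2-O6 break. C10-C1 drops to a single bond. O6-C3 rises to a double bond, and C3-O5 drops to a single bond. The drawn product holds a three-membered ring.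

The forecaster reasoned that the oxygen would go over as an electrophile, so a nitro-bearing alkene should be a poor taker. It reasoned that the chlorine on the ring should sharpen the oxidant slightly, but that this could not make up for the alkene. The forecaster judged that the barrier should sit above that of an ordinary alkene. The forecaster expected H2 to stay essentially on O2, with O2-H2 only slightly stretched. It expected H2-O5 to be a long, weak contact. The forecaster concluded that the transition state should be central, since O2-O6 would be only partly broken and H2 would not have moved.

These notes take the items in the same order: energy, then the two lengths around the proton, then the look of the transition state.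

Now the calculation, starting with the energy. The level is ωB97M-V/def2-TZVP//B3LYP-D3(BJ)/def2-SVP in the gas phase, the energies are given in electronic energy and a barrier is counted from the complex of the two partners, unless something else is named. For the whole step the calculation has a -56.5 kcal/mol reaction energy in electronic energy between the minima at the two ends of the path at ωB97M-V/def2-TZVP//B3LYP-D3(BJ)/def2-SVP in the gas phase. How the cost divides between the two partners is the next question. The 2.2 kcal/mol of electronic energy to distort partner A, the 27.5 kcal/mol of electronic energy to distort partner B and the electronic interaction energy of -13.6 kcal/mol between them add up to the barrier of 16.1 kcal/mol in electronic energy above the separated molecules at B3LYP-D3(BJ)/def2-SVP in the gas phase. The main figure in these notes is a barrier of 31.7 kcal/mol in electronic energy above the complex of the two partners at ωB97M-V/def2-TZVP//B3LYP-D3(BJ)/def2-SVP in the gas phase. The blind forecast of 22.0 kcal/mol for the barrier in electronic energy above the complex of the two partners at ωB97M-V/def2-TZVP//B3LYP-D3(BJ)/def2-SVP in the gas phase came out 9.7 kcal/mol too low.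

On to the geometry. H2 starts on O2 and ends on O5, so two bonds to hydrogen are in play. For the bond it starts in, the path has O2-H2 at 0.99 Å at the reactant end of the path and O2-H2 at 1.03 Å at the transition state. The forecast of 1.00 Å for O2-H2 came out 0.03 Å too short, which counts as a hit. For the oxygen receiving the proton, the path has H2-O5 at 0.98 Å at the product end of the path and H2-O5 at 1.55 Å at the transition state. The forecast of 1.65 Å for H2-O5 came out 0.10 Å too long, which counts as a hit.

Then the heavy atoms. C10-O2 at the transition state, 1.89 Å, is shorter than C1-O2, 2.15 Å. For the peroxide link, the calculation reports O2-O6 at 1.42 Å at the reactant end of the path and O2-O6 at 1.83 Å at the transition state.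

Worth a line of its own: where the electrons go between the two molecules. Charges are IAO charges and bond orders are Wiberg bond orders in the IAO basis, at B3LYP-D3(BJ)/def2-SVP. Across the pair, partner A has given up 0.26 e of charge at the transition state, and partner B has taken up 0.26 e of charge at the transition state. For the orbitals, the gap from the HOMO of partner A to the LUMO of partner B at B3LYP-D3(BJ)/def2-SVP, 6.0 eV, is larger than the gap from the HOMO of partner B to the LUMO of partner A at B3LYP-D3(BJ)/def2-SVP, 4.8 eV. One atom worth noting is O6, with -0.16 e on O6 at the reactant end of the path and -0.33 e on O6 at the transition state.

In bond orders, the bond order of O2-O6 at the transition state, 0.52, is smaller than that of O2-H2, 0.67, and the bond order of C1-O2 at the transition state, 0.26, is smaller than that of C10-O2, 0.42.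

What about the timing? Along the path the bonds change in one stage. For the proton, along the path H2-O5 and O2-H2 change together.

How far has each bond come? O2-O6 stands at 47% of its change in bond order at the transition state, and C10-O2 stands at 45% of its change in bond order. On the proton's side, H2-O5 stands at 17% of its change in bond order, and O2-H2 stands at 15% of its change in bond order. At the nitro-bearing carbon, C1-O2 stands at 28% of its change in bond order. The several forming and breaking bonds have made 30% of their change in bond order on average. The blind forecast that the transition state would be central does not hold: this is an early transition state.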